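A: Take the six-membered ring `O=[C:6]1[CH2:1][CH:5]=[CH:9][C@H:8](c2ccccn2)[O:4]1`, with `O=[C:6]1[CH2:1][CH:5]=[CH:9][C@@H:8](c2ccccn2)[O:4]1` as its partner on the second path. The two drawings differ in the stereo mark at C8. They are mirror images, and either enantiomer can take either path. Going round the ring we meet O4, C6, C1, C5, C9 and C8, with a carbonyl at C6 and a pyridine ring on C8. The E-alkene path is written `O=[C:6]1[CH2:1][CH:5]=[CH:9][C@H:8](c2ccccn2)[O:4]1>>O=[C:6]=[O:4].c1ccc(/[CH:8]=[CH:9]/[CH:5]=[CH2:1])nc1`, the Z-alkene path `O=[C:6]1[CH2:1][CH:5]=[CH:9][C@@H:8](c2ccccn2)[O:4]1>>O=[C:6]=[O:4].c1ccc(/[CH:8]=[CH:9]\[CH:5]=[CH2:1])nc1`.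

B: Which bonds change on each?

A: The list is the same on both. C1-C6 breaks and C8-O4 breaks, and `O=[C:6]=[O:4]` comes away. O4-C6 rises to a double bond, C1-C5 rises to a double bond, C9-C8 rises to a double bond, and C5-C9 drops to a single bond.

B: So on both paths the ring opens at two places, on either side of the O4-C6 unit?

A: Yes. C6 and O4 stay bonded and leave with the carbonyl oxygen. C8, C9, C5 and C1 stay as a four-carbon chain with the pyridine ring on C8.

B: Then what separates the paths, if the bonds do not?

A: The name of the new alkene. The E-alkene path gives `C=C/C=C/c1ccccn1` and the Z-alkene path gives `C=C/C=C\c1ccccn1`. One convention while we are here: bond orders are Wiberg bond orders in the IAO basis, at B3LYP-D3(BJ)/def2-SVP.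

B: Three things stay open. How long are the two breaking bonds at each transition state? How high is each barrier? And which breaking bond has come further on each path?

A: Lengths, then. Start with the E-alkene path, where the computed saddle point shows lengths of 1.72 Å for C1-C6 and 2.22 Å for C8-O4 at the E-alkene transition state.

B: And the Z-alkene path?

A: The optimised structure there has lengths of 1.75 Å for C1-C6 and 2.26 Å for C8-O4 at the Z-alkene transition state.

B: Now the heights. What convention do we count by?

A: Unless something else is named, an energy here is an electronic energy at ωB97M-V/def2-TZVP on geometries from B3LYP-D3(BJ)/def2-SVP in the gas phase, and a barrier is counted from the reactant at its lowest located minimum.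

B: And the two barriers?

A: In the calculation, from the Z-alkene path to the E-alkene path the barrier in electronic energy above the reactant at its lowest located minimum at ωB97M-V/def2-TZVP//B3LYP-D3(BJ)/def2-SVP in the gas phase goes down by 8.4 kcal/mol, from 48.7 kcal/mol to 40.3 kcal/mol.

B: A verdict, then?

A: The E-alkene path is favoured over the Z-alkene path, of the paths computed.

B: What separates the two saddle points? Take C8-O4, the bond at the carbon carrying the pyridine ring.

A: C8-O4 at the Z-alkene transition state, 2.26 Å, is longer than that bond at the E-alkene transition state, 2.22 Å.

B: And the other quantities at the saddle point, C1-C6 included?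

A: The two paths are about the same in the C1-C6 distance, the share of its change in bond order that C1-C6 has made and the share of its change in bond order that C8-O4 has made, all at the transition state.

B: Which breaking bond has come further on each path?

A: At the E-alkene transition state, C8-O4 is further along than C1-C6, and at the Z-alkene transition state, C8-O4 is further along than C1-C6.

B: Where does each saddle point stand between the reactant and the products?

A: The transition state is central in both paths.

B: The two dienes differ in the arrangement at C9-C8. How do the two sides of each reaction compare in energy?

A: Here the calculation has it that the reaction energy in electronic energy between the separate, relaxed molecules of the two sides at ωB97M-V/def2-TZVP//B3LYP-D3(BJ)/def2-SVP in the gas phase on the Z-alkene path, 1.8 kcal/mol, is higher than that on the E-alkene path, -0.8 kcal/mol.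

B: And the barriers from the functional behind the geometries?

A: The barrier in electronic energy above the reactant at its lowest located minimum at B3LYP-D3(BJ)/def2-SVP in the gas phase on the E-alkene path, 33.0 kcal/mol, is lower than that on the Z-alkene path, 40.1 kcal/mol.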